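What does the barrier of this step come to, and in how many ways can one and the same saddle point be quoted?

The ring of atoms in which the bonds change is read off the reaction as drawn, `O=C1CC[N+:2](=[CH2:4])[N-:5]1.C/[N:1]=[CH:9]/CCC#N>>C[N:1]1[N:5]2C(=O)CC[N:2]2[CH2:4][C@H:9]1CCC#N`. It holds five atoms: C4, N2 and N5 from one partner, C9 and N1 from the other. In the first partner, N2 carries a positive charge and a double bond to the methylene carbon C4, while its neighbour N5 carries a negative charge and is joined to the carbonyl carbon. In the imine, N1 bears a methyl group and a double bond to C9, and C9 bears a chain that ends in a cyano group. C4-C9 and N5-N1 are the two new bonds. C4-N2 drops to a single bond, and C9-N1 drops to a single bond. The transition state is exo.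

The step drawn here, read from left to right, is a 1,3-dipolar cycloaddition of an azomethine imine to an imine.

This way round is one of two ways in which these two partners could add; calculation alone does not settle which way such partners take in an experiment.

How high does the saddle point stand above the separated molecules? How far does that figure move when the kind of energy changes, and how far when the level changes on fixed geometries?

One convention comes first: unless the sentence names something else, read every energy as electronic energy at ωB97M-V/def2-TZVP on geometries from B3LYP-D3(BJ)/def2-SVP in the gas phase and every barrier as measured from the separated molecules. For this step the calculation finds a barrier that comes to 18.8 kcal/mol above the separated molecules, in electronic energy at ωB97M-V/def2-TZVP//B3LYP-D3(BJ)/def2-SVP in the gas phase.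

Now the kinds of energy, one after the other, starting from that bare electronic energy. The zero-point term brings a barrier that comes to 20.4 kcal/mol above the separated molecules, in electronic energy with zero-point energy at ωB97M-V/def2-TZVP//B3LYP-D3(BJ)/def2-SVP in the gas phase. Next comes a barrier that comes to 19.8 kcal/mol above the separated molecules, in enthalpy at ωB97M-V/def2-TZVP//B3LYP-D3(BJ)/def2-SVP in the gas phase.

The free energy of activation is the difference in Gibbs free energy between the transition state and the starting molecules, each taken in its standard state. For this saddle point the computed figure is a barrier that comes to 33.6 kcal/mol above the separated molecules, in free energy (harmonic, 1 atm) at ωB97M-V/def2-TZVP//B3LYP-D3(BJ)/def2-SVP in the gas phase. A different treatment of the low modes brings a barrier that comes to 34.4 kcal/mol above the separated molecules, in free energy (low modes after Grimme, 1 atm) at ωB97M-V/def2-TZVP//B3LYP-D3(BJ)/def2-SVP in the gas phase. Changing the standard state, with the harmonic treatment, brings a barrier that comes to 31.7 kcal/mol above the separated molecules, in free energy (harmonic, 1 M) at ωB97M-V/def2-TZVP//B3LYP-D3(BJ)/def2-SVP in the gas phase. With the low modes after Grimme, the same change brings a barrier that comes to 32.5 kcal/mol above the separated molecules, in free energy (low modes after Grimme, 1 M) at ωB97M-V/def2-TZVP//B3LYP-D3(BJ)/def2-SVP in the gas phase.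

The geometries can stay as they are while the level changes. With the saddle point and the minima on both sides kept as optimised at B3LYP-D3(BJ)/def2-SVP, the barrier in electronic energy above the separated molecules in the gas phase comes to 13.3 kcal/mol at B3LYP-D3(BJ)/def2-SVP, 20.7 kcal/mol at M06-2X/def2-TZVP, 15.9 kcal/mol at PBE0-D3(BJ)/def2-TZVP, 16.7 kcal/mol at ωB97X-D/6-311+G(d,p) and 18.8 kcal/mol at ωB97M-V/def2-TZVP.

Three of these levels can each be set beside the level of the geometries. Set against B3LYP-D3(BJ)/def2-SVP, PBE0-D3(BJ)/def2-TZVP//B3LYP-D3(BJ)/def2-SVP raises the barrier, counted from the separated molecules, by 2.6 kcal/mol; both barriers are in electronic energy in the gas phase. Set against B3LYP-D3(BJ)/def2-SVP, ωB97X-D/6-311+G(d,p)//B3LYP-D3(BJ)/def2-SVP raises the barrier, counted from the separated molecules, by 3.4 kcal/mol; both barriers are in electronic energy in the gas phase. Set against B3LYP-D3(BJ)/def2-SVP, M06-2X/def2-TZVP//B3LYP-D3(BJ)/def2-SVP raises the barrier, counted from the separated molecules, by 7.4 kcal/mol; both barriers are in electronic energy in the gas phase.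

What remains is where the step leads, the product `CN1[C@H](CCC#N)CN2CCC(=O)N21`. The ring closure has a reaction energy of -10.6 kcal/mol between the minima at the two ends of the path, in electronic energy at B3LYP-D3(BJ)/def2-SVP in the gas phase. The step has a reaction energy of -14.2 kcal/mol between the minima at the two ends of the path, in electronic energy at ωB97M-V/def2-TZVP//B3LYP-D3(BJ)/def2-SVP in the gas phase.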